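In the reaction `COc1ccc([C:7]2=[CH:2][C@@:3]3(F)[C:5](=O)[O:11][C@@H:9]2[CH:4]=[CH:6]3)cc1>>O=[C:5]=[O:11].COc1ccc(-[c:7]2[cH:9][cH:4][cH:6][c:3](F)[cH:2]2)cc1`, C3 carries a fluorine atom and is bonded to the carbonyl carbon C5, while C9 carries a hydrogen and is bonded to the ring oxygen O11. The step drawn here, read from left to right, is a retro-Diels-Alder loss of carbon dioxide from the bicyclic adduct of a 2-pyrone and an alkyne. The reactant `COc1ccc([C:7]2=[CH:2][C@:3]3(F)[CH:6]=[CH:4][C@H:9]2[O:11][C:5]3=O)cc1` is a bicyclic lactone in which the bridgehead carbons C3 and C9 are joined by three bridges of two atoms each: C5 and O11, C2 and C7, and C6 and C4. The second and third of these bridges are carbon-carbon double bonds, C2-C7 and C6-C4. C7 bears a methoxyphenyl group, with the methoxy group para to C7, and C2, C4 and C6 each bear one hydrogen. The two bridgehead carbons and the four alkene carbons make up a six-membered carbocycle. Two bonds break in the step, C3-C5 and C9-O11, and these are the bonds that tie the lactone bridge to the carbocycle. C5 and O11 leave as carbon dioxide, `O=[C:5]=[O:11]`. O11-C5 rises to a double bond. What is new in `COc1ccc(-[c:7]2[cH:9][cH:4][cH:6][c:3](F)[cH:2]2)cc1` is a benzene ring built on the six carbons of the carbocycle, with the fluorine on C3 and the methoxyphenyl group on C7, meta to each other. C3-C6, C3-C2, C4-C9 and C9-C7, drawn single in the reactant, gain double-bond character in that ring. Counted from the reactant at its lowest located minimum: electronic energies, gas phase, geometries from B3LYP-D3(BJ)/def2-SVP throughout. 14.9 kcal/mol at B3LYP/def2-SVP, 14.6 kcal/mol at B3LYP-D3(BJ)/def2-SVP: this step's barrier moves by -0.3 kcal/mol between the two. Over 357 steps of the class, computed alike, that change has a median of -0.4 kcal/mol; its middle eight tenths run from -0.7 kcal/mol to -0.1 kcal/mol: this step lies inside that span. Take the barrier at B3LYP/def2-SVP of a next step computed alike and add the median of its class; the barrier at B3LYP-D3(BJ)/def2-SVP should lie within 0.3 kcal/mol of that: of the steps counted, eight of ten or more bear that out. On this step itself the barrier at B3LYP/def2-SVP lies 0.3 kcal/mol from the one at B3LYP-D3(BJ)/def2-SVP; the median added brings it to 14.5 kcal/mol, 0.1 kcal/mol away: within the allowance. This step is itself among the 357 steps counted.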